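`[CH3:9][OH:8].FC(F)(F)[C:2](c1ccccc1Cl)=[O:3]>>[CH2:9]=[O:8].FC(F)(F)[C@H:2](c1ccccc1Cl)[OH:3]`

`[CH3:9][OH:8].FC(F)[C:2](C(F)(F)F)=[O:3]>>[CH2:9]=[O:8].FC(F)[C@@H:2](C(F)(F)F)[OH:3]`

The two reactions drawn here belong to one class: read from left to right, each is an uncatalysed transfer of two hydrogens from an alcohol to a carbonyl group.

One group differs, and it is the one on C2: the 2-chlorophenyl member has a benzene ring there, with chlorine on the ring carbon next to the one bonded to C2, and the difluoromethyl member has a carbon bearing two fluorines and one hydrogen. Everything else is shared. Inventory for later: the alcohol in both is methanol, with C9 its carbon, O8 its oxygen, H9 one of the three hydrogens on C9 and H8 the hydrogen on O8. The other reactant is a ketone, C2 its carbonyl carbon and O3 its carbonyl oxygen, and C2 also bears a trifluoromethyl group in both members.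

Bonds, identical for the two: H9-C2 and H8-O3 form; H9-C9 and O8-H8 break. C9-O8 rises to a double bond, and C2-O3 drops to a single bond. Position of the changed group: bonded directly to C2, an atom that gains a bond, while none of its own atoms carries a label. Products: methanol's carbon and oxygen end up as formaldehyde, with the two unnamed hydrogens still on C9. The ketone ends up as a secondary alcohol, with the former H9 on C2 and the former H8 on O3, and C2 now has four different groups on it.

The numbers compared are electronic energies at B3LYP-D3(BJ)/def2-SVP; the zero of both barriers is the separated molecules; one set of geometries, from the gas phase, serves both media; which barrier is the lower is said only for gaps over 1.0 kcal/mol.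

In the gas phase, the 2-chlorophenyl member has a barrier of 16.4 kcal/mol and the difluoromethyl member one of 13.4 kcal/mol; the difluoromethyl member's is the lower by 3.0 kcal/mol.

The 2-chlorophenyl member comes to a barrier of 19.2 kcal/mol in a conductor-like polarizable continuum model of acetonitrile, the difluoromethyl member to one of 15.8 kcal/mol: the difluoromethyl member has the lower barrier, by 3.4 kcal/mol.

From the gas phase to the conductor-like model of acetonitrile the 2-chlorophenyl member's barrier moves by +2.8 kcal/mol and the difluoromethyl member's by +2.4 kcal/mol; the gap between the two, counted as the difluoromethyl member's barrier less the 2-chlorophenyl member's, changes from -3.0 kcal/mol to -3.4 kcal/mol, by 0.4 kcal/mol.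

With 250 pairs of 226 reactions of this class counted, the median size of a barrier's move is 2.4 kcal/mol, that of a gap's move 0.4 kcal/mol; 0.9 kcal/mol or less is the move of eight gaps in ten; among the 136 pairs with a called gap in the gas phase the order is the same in the conductor-like model of acetonitrile for 111, the other way round for none and too close to call for 25; this pair is among those counted.

Turning to a further pair of the class, carry the gap over from the gas phase to the conductor-like model of acetonitrile unchanged and allow 0.9 kcal/mol, which covers eight cases of ten; a barrier by itself moves by 2.4 kcal/mol in the median, at least twice as far as a gap (0.4 kcal/mol); none of these numbers says how accurate the continuum model is.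

This pair's gap moves by 0.4 kcal/mol, within the allowance of 0.9 kcal/mol; and the order stands: the lower barrier is the difluoromethyl member's in the gas phase and in the conductor-like model of acetonitrile.

How often such an estimate holds was counted on some computed cases of the class; for further cases it may hold less often.

On the same geometries the more reliable ωB97M-V/def2-TZVP gives gas-phase barriers of 25.9 kcal/mol for the 2-chlorophenyl member and 23.5 kcal/mol for the difluoromethyl member.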